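Start with the bonds, straight from the drawing: `CCC(=O)c1cccc(-[n:2]2[n:3][c:4](C)[o:9][c:7]2=O)c1>>CCC(=O)c1cccc([N-:2][N+:3]#[C:4]C)c1.O=[C:7]=[O:9]`. C4-O9 and N2-C7 have to break, and no new bond forms between atoms that were apart.

The starting material, `CCC(=O)c1cccc(-[n:2]2[n:3][c:4](C)[o:9][c:7]2=O)c1`, is built around a five-membered ring of N2, N3, C4, O9 and C7. Walk round it as drawn. N2 carries the benzene ring, and N3 is its neighbour. N3 is doubly bonded to C4, and C4 carries a methyl group. O9 links C4 to C7, and C7 carries a carbonyl oxygen and is bonded back to N2. The ethyl ketone on the benzene ring stands meta to N2. None of its atoms bears a label, and it appears unchanged on the product side.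

Now make the two cuts and see what is left. C7 keeps its carbonyl oxygen and keeps O9, and that part of the ring leaves as a small molecule of its own, carbon dioxide, `O=[C:7]=[O:9]`. C7-O9 rises to a double bond. The other fragment is an open chain of N2, N3 and C4, with the benzene ring on one end and the methyl group on the other: `C[C:4]#[N+:3][N-:2]c1cccc(C(=O)CC)c1`. As drawn, it bears a negative charge on N2 and a positive charge on N3. C4-N3 rises to a triple bond. So one neutral ring gives two neutral molecules, one of them with separated formal charges.

A chemist who wants that charged chain needs to know one thing about this ring: how much energy it takes to reach the saddle point between it and the two fragments.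

No structure was relaxed in a solvent: each number there rests on single points at the gas-phase geometries and is set against the gas phase; energies are electronic, at B3LYP-D3(BJ)/def2-SVP, the barrier counted from the minimum at the reactant end of the path; 0.5 kcal/mol or less counts as about the same. For this step the calculation finds a barrier of 53.1 kcal/mol in the gas phase. The conductor-like model lowers the barrier by 3.6 kcal/mol in acetonitrile and lowers it by 1.9 kcal/mol in toluene. SMD lowers the barrier by 3.4 kcal/mol in acetonitrile and lowers it by 1.8 kcal/mol in toluene. Which of the two continuum models is used, the conductor-like one or SMD, moves the barrier by no more than 0.5 kcal/mol for either solvent. The charges are IAO charges. The labelled atoms are the ring atoms N2, N3, C4, O9 and C7 as drawn, and at them C4-O9 and N2-C7 break, C4-N3 rises to a triple bond and C7-O9 rises to a double bond. Signs aside, the labelled atoms bear about as much charge at the transition state as at the reactant end of the path. Take 100 steps computed alike whose labelled atoms bear about as much charge, signs aside, at the transition state: acetonitrile in the conductor-like model lowers the barrier in 46 of them, leaves it about the same in 36 and raises it in 18; this step is among the 46 with the lower barrier; in SMD acetonitrile lowers this step's barrier.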